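Notes for later: one step, read off the drawing before anything else. The reaction as drawn: `[N-:9]=[N+:7]=[O:2].CCC(=O)[C:3](C)=[CH2:5]>>CCC(=O)[C@@:3]1(C)[N:9]=[N:7][O:2][CH2:5]1`. The alkene has two different ends. C3 carries a methyl group and a carbonyl group, and the carbonyl carbon in turn bears an ethyl group. C5 is a methylene end with only its two hydrogens. In nitrous oxide the three atoms sit in a row: N7 is the middle atom with the formal positive charge, N9 is the end nitrogen with the formal negative charge, and O2 is the other end.

As drawn, from left to right, this step is a 1,3-dipolar cycloaddition of nitrous oxide to an alkene.

Two bonds form, O2-C5 and N9-C3: the end nitrogen goes to the substituted carbon, the oxygen to the methylene carbon. C5-C3 drops to a single bond, and O2-N7 drops to a single bond as well. The drawn product holds a five-membered ring. Going round it, the atoms are C3, N9, N7, O2, C5 and back to C3. C3 keeps its methyl and carbonyl groups and is drawn as a stereocentre.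

Conventions for these notes: the level is B3LYP-D3(BJ)/def2-SVP in the gas phase, the energies are given in electronic energy and a barrier is counted from the complex of the two partners, unless something else is named. Also, the charges are IAO charges and the bond orders are of Wiberg's kind, in the IAO basis.

Look at O2-C5 and N9-C3: the point at 4% of the stretch of the path in which the bonds change has an electronic energy at B3LYP-D3(BJ)/def2-SVP in the gas phase of 13.8 kcal/mol above the complex of the two partners, with 2.38 Å for O2-C5 (bond order 0.07), 2.48 Å for N9-C3 (0.05).

Where does the transition state lie? The transition state lies at 46% of the stretch of the path in which the bonds change.

How high is it? In the calculation the climb comes out as a 27.1 kcal/mol barrier at B3LYP-D3(BJ)/def2-SVP in the gas phase, in electronic energy, above the complex of the two partners. Beside it stands a 30.8 kcal/mol barrier at ωB97M-V/def2-TZVP//B3LYP-D3(BJ)/def2-SVP in the gas phase, in electronic energy, above the complex of the two partners.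

How far have the bond changes come at the transition state? Judged by how far the bond changes have come at the transition state, 41% on average (under 40% early, over 60% late), the transition state is central; the per cent of the stretch says where it lies on the way, which is another measure.

The path runs in one stage. At the transition state the reacting atoms form a ring of five atoms, and the shape is s-cis: the non-reacting carbonyl group on C3 has its oxygen on the same side of its bond to C3 as the double bond C5-C3.

On the product side of the saddle point, look again at O2-C5 and N9-C3: the point at 98% of the stretch of the path in which the bonds change has an electronic energy at B3LYP-D3(BJ)/def2-SVP in the gas phase of 1.9 kcal/mol above the complex of the two partners, with 1.48 Å for O2-C5 (bond order 0.89), 1.59 Å for N9-C3 (0.88).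

The point at 98% of that stretch is not the path's end: its energy stands 3.6 kcal/mol above the minimum at the product end of the path. The calculation gives a reaction energy of -1.7 kcal/mol at B3LYP-D3(BJ)/def2-SVP in the gas phase, in electronic energy, between the minima at the two ends of the path.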